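`CC(C)C=[C:8]=[O:5].CO[C:3](C)=[C:1]=O`

A methoxy group and a methyl group sit on C3, the end carbon of the ketene `CO[C:3](C)=[C:1]=O`. C3 is double-bonded to C1, the middle carbon of this ketene, and C1 is double-bonded to an unlabelled carbonyl oxygen. The other molecule is isopropylketene, `CC(C)C=[C:8]=[O:5]`. Its end carbon holds one hydrogen and the isopropyl group and is double-bonded to C8, which places the isopropyl group one atom away from a reacting atom. C8, the middle carbon of isopropylketene, is double-bonded to O5. C1 and C8 carry only their two double bonds. Each molecule reacts through one of its double bonds: the one between C3 and C1, and the one between C8 and O5. In one step two bonds form. The new bond C3-C8 joins the substituted end carbon of the methoxy-bearing ketene to the middle carbon of isopropylketene, and the new bond C1-O5 joins the middle carbon of the methoxy-bearing ketene to the oxygen of isopropylketene. In the same step, C3-C1 drops to a single bond and C8-O5 drops to a single bond. The product is `CO[C@@:3]1(C)/[C:8](=C/C(C)C)[O:5][C:1]1=O`, a cyclic ester. Its ring has four atoms. Going round it, C3 is bonded to C8, C8 to O5, O5 to C1, and C1 back to C3. C3 carries the methoxy group and the methyl group beside its two ring bonds, and it is drawn as a stereocentre of one defined configuration. C1 keeps its carbonyl oxygen and is the carbonyl carbon of the ester, with O5 as the ring oxygen. C8 holds an exocyclic double bond to the former end carbon of isopropylketene, which still carries its hydrogen and the isopropyl group. 30 reactions that we have computed ourselves make up a card of this reaction's class: each, as drawn, a [2+2] cycloaddition of two ketenes to a 4-alkylidene beta-lactone (the diketene type), each with a path that joins its two ends; all of them pair ketene or a monosubstituted ketene with a disubstituted ketene, come from parent structures in which the group on the end carbon of one ketene and the second group, beside methyl, on the end carbon of the other are varied, and have 11 to 14 non-hydrogen atoms in all. A barrier counts from the separated molecules; all energies are electronic, at ωB97M-V/def2-TZVP//B3LYP-D3(BJ)/def2-SVP in the gas phase. Eight of ten barriers of the card lie between 10.9 kcal/mol and 21.1 kcal/mol; the median is 16.6 kcal/mol. With each member left out in turn, the median of the others misses its barrier by 3.7 kcal/mol on the mean and comes within two kcal/mol for 33% of them. For this reaction the estimate, the median of the other members, is 16.7 kcal/mol. Computed for this reaction itself, the barrier is 13.4 kcal/mol. That lies inside the span of the card's middle eight tenths. The estimate came out 3.3 kcal/mol too high, a miss about as large as the card's mean error of 3.7 kcal/mol. At the saddle point, for C3-C8 the card's middle eight tenths run from 1.65 Å to 2.11 Å, the card's estimate is 1.90 Å, the calculated length 1.91 Å; for C1-O5 the card's middle eight tenths run from 2.09 Å to 2.48 Å, the card's estimate is 2.35 Å, the calculated length 2.47 Å. By how far its bonds have changed, this is an early transition state.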